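The molecule is a chain of rings. A piperazine carries an acyl group on one nitrogen and a fluorinated benzene ring on the other; that benzene ring holds an oxazolidinone through its ring nitrogen at the far end, and the oxazolidinone reaches a triazole through a methylene linker.

`C[C:5](C)(C)[C:4](=[O:1])[N:3]1[CH2:2]CN(c2ccc(N3C[C@H](Cn4ccnn4)OC3=O)cc2F)C[CH2:6]1`

The moving part is C4-N3. What happens here is a rotation around the carbon-nitrogen bond of a tertiary amide. C4 bears O1 and C5, the central carbon of the tert-butyl group, while N3 of the piperazine carries the ring methylenes C2 and C6. The forecast retold next had the drawing, the kind of step and a note on the starting form, and no number.

The forecaster took C4-N3 for a tertiary amide bond and located the barrier in the loss of donation from the nitrogen lone pair into the carbonyl. An unhindered amide of this kind seemed to need a fair climb in the gas phase, but here the tert-butyl group on C4 pressed, through C5, against whichever ring methylene lay on its side, opposite O1. That strain, the forecaster reasoned, lifted the starting minimum, twisted the amide a little and pyramidalised N3 a little. Much of it went away at the transition state, where the ring carbons left the carbonyl plane, and the barrier therefore had to fall well below the normal value. C2 and C6, both methylenes of one piperazine ring, looked almost equivalent, and only the distant fluorinated aryl group, through its ortho fluorine and its twist, broke the symmetry very weakly, leaving start and end almost equal in energy. At the saddle point the forecaster pictured the lone pair roughly perpendicular to the carbonyl system and N3 pyramidal, with the bond giving up its partial double character and lengthening.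

The neural network potential OrbMol v2 provided coordinates and energies. C6 and C2 trade places: C6 is on the side of O1 in the first minimum, C2 in the second minimum. The dihedral angle O1-C4-N3-C6 runs from about 5° through 61° at the transition state to about 170°. In the first minimum the torsion angle O1-C4-N3-C2 is about 155°, at the saddle point -62°, in the second minimum about -5°. Gas-phase electronic energy is meant, counted from the first minimum. The path passes through a saddle point 11.9 kcal/mol above the start. The path began from a single starting conformer. For the barrier the guess came to 12.0 kcal/mol, 0.1 kcal/mol too high. The end lies 1.4 kcal/mol above the start. That leaves 10.5 kcal/mol for the reverse step. The guess for the end minus the start, 0.1 kcal/mol, ended up 1.3 kcal/mol too low. At the transition state both groups on N3 lean toward O1, one on each face of the carbonyl plane. The total of the bond angles around N3 reads about 335° at the saddle point, against 354° in the first minimum and 360° in the second minimum. At the transition state C4-O1 comes to 1.20 Å; it is 1.22 Å in the first minimum and 1.22 Å in the second minimum. C4-C5 moves from 1.54 Å in the first minimum to 1.52 Å at the transition state and to 1.54 Å in the second minimum. OrbMol v2 approximates ωB97M-V with def2-TZVPD. C4-N3 moves from 1.38 Å through 1.44 Å at the transition state to 1.37 Å. The forecast of 1.44 Å for the axis at the saddle point met the computed value. Just one of the two paths over the top was followed.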